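`C#C[C@@H:4](C#N)[NH2:8]`

Note to self, reading the drawing before anything else: C4 carries a cyano group, an ethynyl group, the hydrogen H4 and the amino nitrogen N8, and the reaction as drawn is `C#C[C@@H:4](C#N)[NH2:8]>>C#C[C-:4](C#N)[NH3+:8]`. A class here gathers steps in which the same bonds change; in this step a hydrogen-nitrogen bond forms and a carbon-hydrogen bond breaks; its fellow members are steps that start from one molecule, from two public data sets, recomputed here. The class takes in which changing bonds share an atom and leaves out all else in a structure; in size the members go up to 9 non-hydrogen atoms. The reactant is one neutral open-chain molecule with six non-hydrogen atoms. A carbon-carbon triple bond lies on one side of C4, and the carbon-nitrogen triple bond of the cyano group lies on the other. C4 bears four different groups and is drawn as a stereocentre. N8 is a neutral amine nitrogen with two hydrogens of its own, directly bonded to C4, so H4 changes partner between two neighbouring atoms. The C4-H4 bond breaks and the N8-H4 bond forms in the same step. Counting formal charges, H4 goes over without its bonding pair: that pair ends on C4, and the new bond is made from the pair on N8. The product has formal charges on adjacent atoms and a net charge of zero. C4 now bears a negative charge, no hydrogen and no stereo mark, and N8 bears a positive charge and three hydrogens, H4 among them.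
Electronic energies in the gas phase, barriers from the minimum at the reactant end of the path; both levels on geometries from B3LYP-D3(BJ)/def2-SVP. Between B3LYP-D3(BJ)/def2-SVP and ωB97M-V/def2-TZVP this step's barrier moves by +3.8 kcal/mol: from 60.1 kcal/mol to 63.9 kcal/mol. In its class, 223 steps computed alike, the same change comes to -0.8 kcal/mol in the median and to between -2.2 kcal/mol and +1.9 kcal/mol in eight of ten: this step lies over the upper end of that span. A median move of -0.8 kcal/mol is less than the scatter around it: the allowance counts for more than the median; the barrier at ωB97M-V/def2-TZVP of a next step computed alike is estimated by its barrier at B3LYP-D3(BJ)/def2-SVP with the class's median added, give or take 2.7 kcal/mol: the sum lay that near in eight of ten or more of the steps counted. If nothing is added, this step's barrier at B3LYP-D3(BJ)/def2-SVP is 3.8 kcal/mol off the one at ωB97M-V/def2-TZVP; once the median is added the distance is 4.6 kcal/mol (the sum: 59.3 kcal/mol): outside the allowance; on this step the median added makes the miss larger, not smaller. The 223 steps counted include this step.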